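The forecaster could see the two drawn structures, the list of bonds that change and the level of theory. It could see no energy, no length and no geometry of the saddle point.

The starting material is `C=C1C[CH-:9][N+:5]2=[N:1][C@:4]12C`. A ring of three atoms, N1, C4 and N5, is fused onto a five-membered ring. N5 carries the formal positive charge and is drawn with a double bond to N1. Its other neighbour, C9, carries the formal negative charge. C4 bears a methyl group and sits beside the carbon with the exocyclic methylene group. The product is `C=C1C[CH:9]=[N:5][N:1]=[C:4]1C`. On the way there C4-N5 breaks. C9-N5 rises to a double bond, C4-N1 rises to a double bond, N1-N5 drops to a single bond, and both formal charges are gone. What remains is a single six-membered ring.

From these drawings the forecaster reasoned that everything pushes the same way. It reasoned that two charges would cancel and that the small ring would open to a conjugated product. The release of energy was therefore expected to be very large. The forecaster thought that the carbanion at C9 would already be placed to push electrons toward the breaking bond. It reasoned that the atoms would hardly have to rearrange before the bond gives way. On both counts the barrier was expected to be small. The forecaster argued that a step with such a driving force should have a transition state that looks like the starting material. It expected the breaking bond to be only moderately stretched there and the new double bonds to have scarcely started.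

Now the geometry from the calculation. The reacting atoms form a ring of three atoms at the saddle point, and the path runs in one stage. The calculation gives C4-N5 measuring 1.44 Å at the reactant end of the path and C4-N5 measuring 1.64 Å at the transition state. The saddle point has a single imaginary frequency of 461i cm-1.

For the electronic side, the charges are IAO charges and the bond orders are of Wiberg's kind, in the IAO basis, at B3LYP-D3(BJ)/def2-SVP. At the saddle point the calculation gives a bond order of 0.69 for C4-N5 at the transition state, a bond order of 1.59 for C9-N5 and a bond order of 1.13 for C4-N1. Counted as progress, C4-N5 has made 21% of its change in bond order. The charges on the two ends of the breaking bond come next. The calculation puts 0.08 e on N5 at the reactant end of the path and 0.19 e on C4. At the saddle point it puts -0.01 e on N5 at the transition state and 0.25 e on C4.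

That leaves the energies. For these, the level is ωB97M-V/def2-TZVP//B3LYP-D3(BJ)/def2-SVP in the gas phase and the energies are given in electronic energy, unless something else is named; a barrier is counted from the minimum at the reactant end of the path. The calculation gives a barrier of 1.8 kcal/mol in electronic energy above the minimum at the reactant end of the path at ωB97M-V/def2-TZVP//B3LYP-D3(BJ)/def2-SVP in the gas phase. For the whole step it gives a reaction energy of -71.1 kcal/mol in electronic energy between the minima at the two ends of the path at ωB97M-V/def2-TZVP//B3LYP-D3(BJ)/def2-SVP in the gas phase.

The verdicts go item by item. On the height of the climb, the blind forecast of 6.0 kcal/mol for the barrier in electronic energy above the minimum at the reactant end of the path at ωB97M-V/def2-TZVP//B3LYP-D3(BJ)/def2-SVP in the gas phase came out 4.2 kcal/mol too high. On the breaking bond, the blind forecast of 1.90 Å for C4-N5 at the transition state came out 0.26 Å too long. On where the saddle point lies along the path, the blind forecast that the transition state would be early holds: the saddle point is early.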